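What the forecaster lacked was every computed number; what it saw was the pair of drawn structures and the list of changing bonds. The reaction as drawn is `O=C1C[C@H:1]2[O:2][C@@H:5]12>>[O-]C1=[C:5]=[O+:2][CH2:1]C1`.

What is on the page? The starting molecule is a four-membered ketone ring fused to a three-membered ring that holds one oxygen. The molecule on the right is a single five-membered ring with a negative charge on the outer oxygen and a positive charge on the ring oxygen. O2 bridges C1 and C5, and C5 carries H5. C5-H5 breaks, C1-H5 forms, C1-C5 breaks, O2-C5 and the bond from the carbonyl carbon to C5 each rise to a double bond, and the ketone C=O drops to a single bond.

What should all that cost? The forecaster judged C1-C5 to be weak because two small rings share it. Opening those rings should give back energy. The forecaster reasoned that the cumulated product with its separated charges would have nothing around it to stabilise it. It concluded that the step should be markedly endothermic and the transition state late. The barrier was expected to come from the gain of ring opening set against the price of separating charges and moving the hydrogen.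

Where should the hydrogen stand at the top? The forecaster pictured H5 between C5 and C1 with both partial bonds as lengthened carbon-hydrogen bonds. A late transition state should also leave the bond to C1 slightly shorter than the bond to C5. The forecaster expected C1-C5 largely broken and the hydrogen past the midpoint.

How high is the climb? Barriers are counted from the minimum at the reactant end of the path; unless something else is named they are given in electronic energy, in the gas phase, at M06-2X/def2-TZVP//B3LYP-D3(BJ)/def2-SVP. In the calculation, the barrier in electronic energy above the minimum at the reactant end of the path in the gas phase, always with the saddle point and the minima on both sides as optimised at B3LYP-D3(BJ)/def2-SVP, comes to 67.5 kcal/mol at B3LYP-D3(BJ)/def2-SVP, 64.9 kcal/mol at ωB97M-V/def2-TZVP and 66.8 kcal/mol at M06-2X/def2-TZVP. The blind forecast of 40.0 kcal/mol for the barrier in electronic energy above the minimum at the reactant end of the path at M06-2X/def2-TZVP//B3LYP-D3(BJ)/def2-SVP in the gas phase was 26.8 kcal/mol too low.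

And what does the whole step cost in energy? The computed path ends with a reaction energy in electronic energy between the minima at the two ends of the path at M06-2X/def2-TZVP//B3LYP-D3(BJ)/def2-SVP in the gas phase that comes to 19.2 kcal/mol.

What motion crosses the barrier? The path runs in one stage, with a single imaginary frequency of 838i cm-1. Looking into that mode, of the stretching of the three forming and breaking bonds in the imaginary mode, C5-H5 makes up 69%.

Where does the hydrogen stand, then? The bond it leaves starts with C5-H5 at 1.09 Å at the reactant end of the path and arrives at C5-H5 at 1.46 Å at the transition state. The forecast of 1.36 Å for C5-H5 was 0.10 Å too short, which counts as a hit. On the receiving side the optimised structure has C1-H5 at 1.25 Å. For this distance, the forecast of 1.32 Å for C1-H5 was 0.07 Å too long, which counts as a hit.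

And the ring bond? Next comes C1-C5 at 1.49 Å at the reactant end of the path, then C1-C5 at 1.80 Å at the transition state.

How far have the bonds come? Charges are IAO charges and bond orders are Wiberg bond orders in the IAO basis, at B3LYP-D3(BJ)/def2-SVP. On the two bonds of the hydrogen the calculation finds a bond order of 0.54 for C1-H5 at the transition state and a bond order of 0.33 for C5-H5. The ring bond carries a bond order of 0.46 for C1-C5, and the bond to oxygen shows a bond order of 0.96 for O2-C5. On average the three forming and breaking bonds stand at 60% of their change in bond order. The blind forecast that the transition state would be late does not hold: the transition state is central.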